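The reaction `[H]/N=[C:2](\C)[C@H:3](C)[CH2:8][O:5]C>>C[CH:3]=[CH2:8].[H]/N=[C:2](\C)[O:5]C` makes the bond C2-O5 and breaks the bonds C3-C2 and C8-O5, and in the same step C3-C8 rises to a double bond. The steps classed with this one are steps that start from one molecule, taken from two public data sets and computed anew; they share one pattern of bonds with it: a carbon-oxygen bond forms, a carbon-carbon bond breaks, a carbon-oxygen bond breaks and a carbon-carbon single bond becomes a double bond. Of a structure only the changing bonds, and which of them have an atom in common, decide on membership; 10 non-hydrogen atoms is the largest member's size. The reactant is an open-chain imine of a ketone with an ether at the end of its chain. C2 is the imine carbon: it carries a double bond to a nitrogen that bears one hydrogen, a methyl group, and a single bond to C3. C3 is a stereocentre and bears one hydrogen, a methyl group, C2 and C8. C8 is a methylene carbon between C3 and O5. O5 is the ether oxygen, bonded to C8 and to a methyl group. In the chain, C3 and C8 separate C2 from O5. At the saddle point, C2, C3, C8 and O5 form a ring of four atoms. Two molecules come out of the step. One is propene, `[CH2:8]=[CH:3]C`, whose new double bond is C3-C8: C3 now bears one hydrogen and a methyl group, C8 two hydrogens, and C3 is no longer a stereocentre. The other is the imidate `[H]/N=[C:2](\C)[O:5]C`, whose new bond is C2-O5: C2 now bears O5 in place of C3. One level throughout, B3LYP-D3(BJ)/def2-SVP, geometries and harmonic frequencies included; 298.15 K, an ideal gas at 1 atm; in this class one molecule passes through the saddle point; each barrier is taken from the minimum at the reactant end of the path. From electronic to Gibbs free energy a barrier adds three changes: zero-point energy, thermal enthalpy, and entropy times minus the temperature. This step's barrier goes from 73.7 kcal/mol in electronic energy to 69.9 kcal/mol in free energy: by -3.8 kcal/mol. Taken alone the entropy term amounts to -0.3 kcal/mol; with one molecule, translation is kept and rotation nearly so, and what changes is vibration. Four in five of 325 counted steps of the class show a correction from -4.6 kcal/mol to -1.5 kcal/mol, median -2.8 kcal/mol; this step's correction lies inside that range. A margin of 1.8 kcal/mol around the electronic barrier less 2.8 kcal/mol took in at least four in five of these steps: keep it for a further step. What the median correction gives here, 70.9 kcal/mol, misses the computed 69.9 kcal/mol by 1.0 kcal/mol: inside the margin.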